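The forecaster saw the drawn structures, the bonds that change, the level and the medium, and no computed number. The two molecules are named at the outset: partner A is `C=[CH:6][C:7](=O)CN`, which bears C6 and C7, and partner B is `[CH2:2]=[CH:9]O`, which bears C2 and C9. In partner A the carbonyl carbon C7 is joined to the vinyl carbon C6 on one side and to an aminomethyl group on the other. In partner B the carbon C9 carries the hydroxyl group and C2 is the methylene end of the double bond. As drawn, C2-C7 forms and C9-C6 forms, while C7-C6 breaks, and C9-C2 drops to a single bond. The carbonyl group at C7 and the terminal double bond next to C6 stand unchanged on both sides of the reaction. The four reacting atoms C2, C7, C6 and C9 make up a ring of four atoms at the transition state.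

The forecaster reasoned that an alkenyl group carried across a two-carbon unit through such a four-membered array should suffer from poor orbital overlap. It reasoned that the hydroxyl group on C9 would make C2 nucleophilic toward C7, but that the vinyl group would have to leave C7 as a carbanion-like fragment. The forecaster thought that C9 would be a poor place for this fragment to land. On this reasoning the barrier was expected to lie clearly above those of ordinary aldol-type additions. The contact of C2 with the carbonyl carbon was thought to be the best interaction of the four centres, so C2-C7 should be the closer of the two forming contacts. The breaking C7-C6 bond was expected to be stretched yet still interacting, and somewhat longer than C2-C7. The forecaster assumed that reactant and product would be close in energy, since one pi bond and one sigma bond are exchanged for two sigma bonds. With one bond pictured as partly made and another as partly lost, the transition state should then stand midway along the path.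

The optimised saddle point has a single imaginary frequency of 732i cm-1. Its geometry comes next, beginning with the new bond to the carbonyl carbon, where the calculation finds a C2-C7 distance of 1.62 Å at the transition state. The forecast of 2.05 Å for C2-C7 is 0.43 Å longer than the calculated value. The bond that joins the vinyl group to the carbonyl carbon shows a C7-C6 distance of 1.71 Å, against a C7-C6 distance of 1.48 Å at the reactant end of the path. For this bond, the blind forecast of 2.12 Å for C7-C6 at the transition state is 0.41 Å longer than the calculated value. The remaining contact of the ring appears with a C9-C6 distance of 2.12 Å.

How far has each bond come at this point? As a convention, bond orders are Wiberg bond orders in the IAO basis and charges are IAO charges, at B3LYP-D3(BJ)/def2-SVP. By this count C2-C7 has made 81% of its change in bond order at the transition state, whereas C9-C6 has made 32% of its change in bond order and C7-C6 has made 34% of its change in bond order. Over the whole ring, the three forming and breaking bonds have made 49% of their change in bond order on average. On the place of the saddle point along the path: the blind forecast that the transition state would be central holds: the transition state is central.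

The energies remain, and what follows is electronic energy at M06-2X/def2-TZVP on geometries from B3LYP-D3(BJ)/def2-SVP in the gas phase wherever nothing else is named, with each barrier counted from the complex of the two partners. The two ends of the path are linked by a reaction energy of -13.0 kcal/mol in electronic energy between the minima at the two ends of the path at M06-2X/def2-TZVP//B3LYP-D3(BJ)/def2-SVP in the gas phase. At this level the reaction runs further downhill than the forecaster expected in taking reactant and product to be close in energy. The climb to the four-membered ring comes out as a barrier of 69.9 kcal/mol in electronic energy above the complex of the two partners at M06-2X/def2-TZVP//B3LYP-D3(BJ)/def2-SVP in the gas phase. As to its height, the blind forecast of 52.0 kcal/mol for the barrier in electronic energy above the complex of the two partners at M06-2X/def2-TZVP//B3LYP-D3(BJ)/def2-SVP in the gas phase lies 17.9 kcal/mol under the calculated value.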